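What has to change in `C[C:6](=[S:4])[O:9][c:1]1ccc(-c2ccncc2)cc1>>C[C:6]([S:4][c:1]1ccc(-c2ccncc2)cc1)=[O:9]`, and how high is the barrier of that change?

C1-S4 has to be made and C1-O9 has to be broken. As drawn, from left to right, this step is a 1,3 shift of an aryl group from oxygen to sulfur in O-aryl thiono compounds. Let us read the reactant from the left of the drawing. It is an ester of thioacetic acid in which the aryl group stands on oxygen. C6 is the carbon of that ester group: it bears a methyl group, a double bond to S4 and a single bond to O9. O9 is also bonded to C1, a carbon of the benzene ring, and C1 bears no hydrogen. Para to C1 on that ring stands a pyridine ring, joined through the carbon opposite its nitrogen. Along the chain of reacting atoms the bonds run S4 to C6, C6 to O9 and O9 to C1: three bonds lie between S4 and C1. S4 bears C6 alone, and neither side of the drawing shows a formal charge. Two further bonds change in the drawing. O9-C6 rises to a double bond, and C6-S4 drops to a single bond. The product is the ester of thioacetic acid with the aryl group on sulfur: S4 now links C1 and C6, C6 bears O9 as a carbonyl oxygen, and O9 has no bond to the ring.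

Harmonic frequencies, geometries and energies all come from B3LYP-D3(BJ)/def2-SVP; an ideal gas, 1 atm, 298.15 K; both barriers are heights above the reactant at its lowest located minimum; throughout this class one molecule passes through the saddle point. A free energy of activation holds more than the electronic barrier: the changes in zero-point energy and thermal enthalpy, and the entropy change times minus the temperature. This step shows 41.1 kcal/mol as electronic barrier and 38.9 kcal/mol in free energy, hence a correction of -2.2 kcal/mol. Taken alone the entropy term amounts to -0.5 kcal/mol; with one molecule, translation is kept and rotation nearly so, and what changes is vibration. 253 steps of the class are counted: their median correction is -1.1 kcal/mol, and four of five run from -1.8 kcal/mol to -0.4 kcal/mol; this step's correction lies under that range. Taking 1.1 kcal/mol off the electronic barrier of each of these steps gave the one in free energy to within 0.7 kcal/mol in at least four cases in five: the margin to keep. On this step the rule predicts 40.0 kcal/mol, the calculation finds 38.9 kcal/mol, 1.1 kcal/mol away, outside the margin.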